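You have two bonds to make in `O=[C:6]=[C:8](F)F.CC[C:3]#[C:9]C(C)=O>>CC[C:3]1=[C:9](C(C)=O)[C:8](F)(F)[C:6]1=O`: C8-C9 and C6-C3 are the new bonds. Nothing breaks outright, yet two bonds lose order as drawn: C8-C6 drops to a single bond, and C3-C9 drops to a double bond. Take `O=[C:6]=[C:8](F)F`. C6 carries the oxygen and is doubly bonded to C8, and C8 carries the two fluorines. Now take `CC[C:3]#[C:9]C(C)=O`. C3 carries the ethyl group, C9 carries the acetyl group, and the two are triply bonded. Notice what each new bond joins: C6-C3 links the carbon bearing the oxygen to the carbon bearing the ethyl group, and C8-C9 links the carbon bearing the fluorines to the carbon bearing the acetyl group. Join them as the labels say and you reach `CCC1=C(C(C)=O)C(F)(F)C1=O`, which holds a four-membered ring. The step drawn here, read from left to right, is a [2+2] cycloaddition of a ketene with an alkyne to a cyclobutenone.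

You now hold the structures, and two matters are open: where the transition state lies, and how the two new bonds share out their change. For everything that comes next, unless the sentence names something else, read every energy as electronic energy at B3LYP-D3(BJ)/def2-SVP in the gas phase and every barrier as measured from the complex of the two partners. Bond orders are Wiberg bond orders in the IAO basis.

Where does the transition state lie? The transition state lies at 14% of the stretch of the path in which the bonds change. Look at C8-C9 and C6-C3 at that spot. Once 14% of the stretch of the path in which the bonds change lies behind, the electronic energy at B3LYP-D3(BJ)/def2-SVP in the gas phase has come to 9.9 kcal/mol above the complex of the two partners; C8-C9 measures 2.74 Å (bond order 0.08), C6-C3 measures 1.99 Å (0.32). Which of the two has come further there? C6-C3 is further along than C8-C9 at the transition state. And how far have the two come as a pair? The two forming bonds have made 20% of their change in bond order at the transition state, on average: by that measure (under 40% early, over 60% late) it is early; where it lies on the way, in per cent of the stretch, is another measure.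

The climb to this saddle point comes out as a barrier of 9.9 kcal/mol at B3LYP-D3(BJ)/def2-SVP in the gas phase, in electronic energy, above the complex of the two partners. Beside it stands a barrier of 12.4 kcal/mol at ωB97M-V/def2-TZVP//B3LYP-D3(BJ)/def2-SVP in the gas phase, in electronic energy, above the complex of the two partners.

The path runs in two stages through a single transition state, with no minimum between them. Do C8-C9 and C6-C3 change together or one after the other? Along the path C6-C3 changes before C8-C9. At which point of the stretch does each reach the midpoint of its change? C6-C3 reaches half of its change at 19% of the stretch of the path in which the bonds change, and C8-C9 reaches half of its change at 71% of that stretch.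

Keep your eye on C8-C9, with C6-C3 beside it. Once 51% of the stretch of the path in which the bonds change lies behind, the electronic energy at B3LYP-D3(BJ)/def2-SVP in the gas phase has come to 1.2 kcal/mol above the complex of the two partners; C8-C9 measures 2.49 Å (bond order 0.30), C6-C3 measures 1.55 Å (0.81). From the point at 51% of that stretch the energy has 69.0 kcal/mol yet to fall to the minimum at the product end of the path. The whole step carries a reaction energy of -67.8 kcal/mol at B3LYP-D3(BJ)/def2-SVP in the gas phase, in electronic energy, between the minima at the two ends of the path.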